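On seeing `C[c:3]1[nH][n:5][c:9](O)[c:7]1C` and `C[C:7]1=[C:9](O)[N:5]2N[C@@:3]12C` side by side, the forecaster thought of a ring closing a bond across itself. The drawn structures show what is meant. C3 and N5 are both members of the five-membered ring and are not joined to each other in the reactant. In the product the C3-N5 bond forms, so that a three-membered ring and a four-membered ring share this new edge. C3 carries a methyl group, C7 another, and C9 the hydroxy group. No bond of the reactant is broken as drawn.

The forecaster reasoned that the transition state would already have to pay for giving up the delocalized ring while the new bond was still long and weak. On the barrier it therefore expected a very high value. The methyl group on C3 was thought to help the developing saturated centre only slightly, and the groups on C7 and C9 were expected to do little to the forming bond. The forecaster judged that none of the substituents would alter the outcome. The forecaster held that the product should lie high above the reactant, and it inferred that the transition state should look like the product. The cross-ring distance was expected to have closed much of the way toward a single bond, though the forecaster thought that the closure would still be incomplete at that point.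

Now the calculation, beginning with geometry. For the new bond it gives C3-N5 at 1.90 Å at the transition state, to be set beside C3-N5 at 1.47 Å at the product end of the path. A word on terms is needed here: by bond order is meant the Wiberg bond order in the IAO basis, by charge the IAO charge, at B3LYP-D3(BJ)/def2-SVP. At the saddle point the calculation finds a C3-N5 bond order of 0.45 at the transition state, and C3-N5 stands at 38% of its change in bond order. Around the ring it gives a C3-C7 bond order of 1.00, a C9-C7 bond order of 1.49 and a C9-N5 bond order of 1.15. As for the course of events, along the path the bonds change in one stage. The charges on the two atoms that join are also available. The calculation gives C3 with a charge of 0.07 e at the reactant end of the path and N5 with a charge of -0.29 e. At the saddle point it gives C3 with a charge of 0.33 e at the transition state and N5 with a charge of -0.39 e.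

The energies need their convention: what follows is electronic energy at M06-2X/def2-TZVP on geometries from B3LYP-D3(BJ)/def2-SVP in the gas phase wherever nothing else is named, with each barrier counted from the minimum at the reactant end of the path. The calculation gives a 98.7 kcal/mol barrier in electronic energy above the minimum at the reactant end of the path at M06-2X/def2-TZVP//B3LYP-D3(BJ)/def2-SVP in the gas phase. For the step as a whole it gives a reaction energy of 72.9 kcal/mol in electronic energy between the minima at the two ends of the path at M06-2X/def2-TZVP//B3LYP-D3(BJ)/def2-SVP in the gas phase.

The verdicts can then be taken item by item. On the height of the climb, the blind forecast of 72.0 kcal/mol for the barrier in electronic energy above the minimum at the reactant end of the path at M06-2X/def2-TZVP//B3LYP-D3(BJ)/def2-SVP in the gas phase came out 26.7 kcal/mol too low. On the length of the new bond, the blind forecast of 1.92 Å for C3-N5 at the transition state came out 0.02 Å too long, which counts as a hit. On the position of the saddle point along the path, the blind forecast that the transition state would be late does not hold: this is an early transition state.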